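How high is the barrier for `[CH:7]#[N+:5][O-:2].Fc1cc(F)cc([C:4]#[N:9])c1>>Fc1cc(F)cc(-[c:4]2[o:2][n:5][cH:7][n:9]2)c1`, and how far does that number differ from one level of theory to the next?

Let us start with the bonds that have to be made: C7-N9 and O2-C4. Look at the left side of the arrow. C7 bears the hydrogen and is triple-bonded to N5. N5 carries the positive charge and is joined to O2, which carries the negative charge. In the other molecule, C4 is the cyano carbon, attached to the difluorinated benzene ring, and N9 is the cyano nitrogen. The new bond C7-N9 joins the two molecules at one end, and the new bond O2-C4 joins them at the other. On the right side of the arrow, these new bonds close a ring through O2, N5, C7, N9 and C4. No bond has to break outright: N5-O2, C7-N5 and N9-C4 stay in that ring as drawn.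

As drawn, from left to right, this step is a 1,3-dipolar cycloaddition of a nitrile oxide to a cyano group.

At the saddle point the reacting atoms form a ring of five atoms. That saddle point and the minima on both sides were optimised at B3LYP-D3(BJ)/def2-SVP, and every other level here is a single point on those geometries. Two questions stay open. How high does the saddle point stand above the two separated molecules? And what number does each other level put on that same climb?

Unless something else is named, barriers are counted from the separated molecules and given in electronic energy, in the gas phase, at B3LYP-D3(BJ)/def2-SVP. For the step above, the calculation gives a barrier of 11.9 kcal/mol above the separated molecules, in electronic energy at B3LYP-D3(BJ)/def2-SVP in the gas phase. Keep the functional and take another basis set: on the same geometries the result is a barrier of 10.5 kcal/mol above the separated molecules, in electronic energy at B3LYP-D3(BJ)/6-31G(d)//B3LYP-D3(BJ)/def2-SVP in the gas phase. A third basis set brings a barrier of 14.1 kcal/mol above the separated molecules, in electronic energy at B3LYP-D3(BJ)/def2-TZVP//B3LYP-D3(BJ)/def2-SVP in the gas phase. Now take a different functional on the basis set we started from, which gives a barrier of 11.9 kcal/mol above the separated molecules, in electronic energy at PBE0-D3(BJ)/def2-SVP//B3LYP-D3(BJ)/def2-SVP in the gas phase. Two levels remain, with functionals of their own and a shared basis set. One of them brings a barrier of 16.3 kcal/mol above the separated molecules, in electronic energy at M06-2X/6-311+G(d,p)//B3LYP-D3(BJ)/def2-SVP in the gas phase. The other brings a barrier of 16.4 kcal/mol above the separated molecules, in electronic energy at ωB97X-D/6-311+G(d,p)//B3LYP-D3(BJ)/def2-SVP in the gas phase.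

Now the right side of the arrow, with the levels in the same order. The step carries a -58.0 kcal/mol reaction energy between the separate, relaxed molecules of the two sides, in electronic energy at B3LYP-D3(BJ)/def2-SVP in the gas phase. The next two levels carry a -61.1 kcal/mol reaction energy between the separate, relaxed molecules of the two sides, in electronic energy at B3LYP-D3(BJ)/6-31G(d)//B3LYP-D3(BJ)/def2-SVP in the gas phase and a -52.4 kcal/mol reaction energy between the separate, relaxed molecules of the two sides, in electronic energy at B3LYP-D3(BJ)/def2-TZVP//B3LYP-D3(BJ)/def2-SVP in the gas phase. The different functional on the starting basis set brings a -66.3 kcal/mol reaction energy between the separate, relaxed molecules of the two sides, in electronic energy at PBE0-D3(BJ)/def2-SVP//B3LYP-D3(BJ)/def2-SVP in the gas phase. The remaining pair brings a -59.4 kcal/mol reaction energy between the separate, relaxed molecules of the two sides, in electronic energy at M06-2X/6-311+G(d,p)//B3LYP-D3(BJ)/def2-SVP in the gas phase and a -58.9 kcal/mol reaction energy between the separate, relaxed molecules of the two sides, in electronic energy at ωB97X-D/6-311+G(d,p)//B3LYP-D3(BJ)/def2-SVP in the gas phase.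

How far does each barrier stand from the one at the level of the optimisation? Begin with the first change of basis set: with B3LYP-D3(BJ)/def2-SVP as the reference, B3LYP-D3(BJ)/6-31G(d)//B3LYP-D3(BJ)/def2-SVP gives a barrier, counted from the separated molecules, that is 1.4 kcal/mol lower, in electronic energy in the gas phase. For the next basis set, with B3LYP-D3(BJ)/def2-SVP as the reference, B3LYP-D3(BJ)/def2-TZVP//B3LYP-D3(BJ)/def2-SVP gives a barrier, counted from the separated molecules, that is 2.2 kcal/mol higher, in electronic energy in the gas phase. Turning to the different functional, from B3LYP-D3(BJ)/def2-SVP to PBE0-D3(BJ)/def2-SVP//B3LYP-D3(BJ)/def2-SVP the barrier, counted from the separated molecules, moves by 0.0 kcal/mol: the two values count as about the same; both barriers are in electronic energy in the gas phase. For the first of the remaining pair, with B3LYP-D3(BJ)/def2-SVP as the reference, M06-2X/6-311+G(d,p)//B3LYP-D3(BJ)/def2-SVP gives a barrier, counted from the separated molecules, that is 4.4 kcal/mol higher, in electronic energy in the gas phase. For the second, with B3LYP-D3(BJ)/def2-SVP as the reference, ωB97X-D/6-311+G(d,p)//B3LYP-D3(BJ)/def2-SVP gives a barrier, counted from the separated molecules, that is 4.5 kcal/mol higher, in electronic energy in the gas phase.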